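Which number is "the barrier" of this step, when several get quoted for one saddle point?

Look at the drawing: `COC(=O)[C@H]1Cc2n(C(N1)=O)cn[c:5]2[Cl:3].c1cc[n-:4]c1>>c12C[C@H](C(OC)=O)NC(=O)n1cn[c:5]2-[n:4]1cccc1.[Cl-:3]`

In the substrate, C5 carries Cl3, and its two ring neighbours are a ring nitrogen and a ring carbon bearing a methylene group. The substrate has a five-membered ring with two nitrogens, fused to a six-membered ring that holds a carbonyl group and, on its stereocentre, the ester group. The pyrrolide has its negative formal charge on N4, which sits between two ring carbons. C5-N4 forms and C5-Cl3 breaks. The change drawn is an attack by an anionic nucleophile at a halogen-bearing aromatic carbon.

Now your question divides into smaller ones. How high is the saddle point? Which kind of energy is meant? From which reference is it counted? Where does the step lead?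

We need one convention to begin with: the measure is gas-phase electronic energy, from the separated molecules, unless said otherwise. The energies and coordinates are those of the neural network potential OrbMol v2. On that convention this step has a barrier of 6.9 kcal/mol, in electronic energy, above the separated molecules. The path started from one initial conformer.

Next, change the kind of energy. The treatment of low modes after Grimme gives each vibration an entropy between that of a harmonic oscillator and that of a free rotor, closer to the rotor the softer the vibration, while zero-point energy and enthalpy stay harmonic. In free energy (Grimme's treatment of low modes, at 298 K and 1 atm), the barrier counted from the separated molecules lies 13.2 kcal/mol above its value in electronic energy. The step then shows a barrier of 20.1 kcal/mol, in free energy, above the separated molecules.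

Now the reference. Two partners offer two choices: apart from each other, or bound to each other. The second choice gives a barrier of 41.1 kcal/mol, in electronic energy, above the partners' complex. Counting from the two partners' complex instead of the isolated molecules adds 34.2 kcal/mol to the electronic barrier. Beside it stands a barrier of 41.1 kcal/mol, in free energy, above the two partners' complex.

This step has a -22.7 kcal/mol reaction energy, in electronic energy, between the two end minima, with the products together as one complex (a count from the complex of the reactants, not from the separated molecules). The potential approximates ωB97M-V with def2-TZVPD. To match DFT on steps of this kind, the energy of the saddle point was lowered by three tenths of a kcal/mol. A hydrogen bond that is not drawn joins a hydrogen on nitrogen of the substrate to N4 at the start.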